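In the diene `CO[C:5]([CH:9]=[CH2:2])=[CH2:6]`, a methoxy group sits on the inner carbon C5, which is joined to the methylene end C6, while the other inner carbon, C9, bears one hydrogen and is joined to the methylene end C2. Its partner `c1ccc([CH:3]=[S:8])cc1` is thiobenzaldehyde: a phenyl ring and one hydrogen sit on C3, which is doubly bonded to the sulfur atom S8. The product is `CO[C:5]1=[CH:9][CH2:2][S:8][C@@H:3](c2ccccc2)[CH2:6]1`. As drawn, from left to right, this step is a hetero-Diels-Alder reaction of a diene with a thiocarbonyl compound. The two molecules have become one, with a new six-membered ring that contains one sulfur atom. Two bonds form: C6-C3 links a methylene end of the diene to the carbon bearing the phenyl ring, and C2-S8 links the other methylene end to sulfur. The three double bonds at the reacting atoms are gone: C6-C5 drops to a single bond, C9-C2 drops to a single bond, and C3-S8 drops to a single bond. C5-C9 rises to a double bond, the only one in the new ring, and the methoxy group stands on its C5 end. C3 now carries phenyl, hydrogen, sulfur and C6, and is drawn as a stereocentre with one configuration. One set of geometries, optimised at B3LYP-D3(BJ)/def2-SVP, serves both levels; the comparison is of electronic energies in the gas phase; by reaction energy is meant the difference between the separate, relaxed molecules of the two sides. The reaction energy of this step is -35.8 kcal/mol at B3LYP-D3(BJ)/def2-SVP, -39.9 kcal/mol at ωB97M-V/def2-TZVP; the shift is -4.1 kcal/mol. In this class, with 160 steps counted, the shift has a median of -3.8 kcal/mol, eight of ten from -5.9 kcal/mol to -1.6 kcal/mol; among those counted, this step lies inside that span. With a further step of this class in hand, the estimate of the reaction energy at ωB97M-V/def2-TZVP is the value at B3LYP-D3(BJ)/def2-SVP less 3.8 kcal/mol; 2.2 kcal/mol is the margin, that span's farthest reach from its median; the margin tells how well the one level can stand in for the other in this class, not how accurate either is; in this class the margin exceeds half of the median shift (2.2 kcal/mol against 3.8 kcal/mol): eight of ten counted steps shift the same way, by anything from -5.9 kcal/mol to -1.6 kcal/mol, so the rule gives the direction rather than the size. Applied to this step, the rule turns -35.8 kcal/mol into -39.6 kcal/mol (less 3.8 kcal/mol), where ωB97M-V/def2-TZVP gives -39.9 kcal/mol, 0.3 kcal/mol away, inside the margin; taken over unchanged, the value at B3LYP-D3(BJ)/def2-SVP would lie 4.1 kcal/mol from the one at ωB97M-V/def2-TZVP.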